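`C[C@H:5]1[CH:2]=[C:7](c2ccncc2)[CH2:1][C:8]1=[O:9]`

C5-C8 and C1-C8 are the two bonds that have to break in `C[C@H:5]1[CH:2]=[C:7](c2ccncc2)[CH2:1][C:8]1=[O:9]>>C/[CH:5]=[CH:2]/[C:7](c1ccncc1)=[CH2:1].[C-:8]#[O+:9]`. The step drawn here, read from left to right, is a cheletropic loss of carbon monoxide from a cyclic ketone to a diene. The reactant `C[C@H:5]1[CH:2]=[C:7](c2ccncc2)[CH2:1][C:8]1=[O:9]` is a five-membered ring of C8, C5, C2, C7 and C1, with C8 as the carbonyl carbon, doubly bonded to O9. C5 and C1 are the two ring neighbours of C8, and on the product side C8 is bonded to neither. C8 and O9 make up the carbon monoxide `[C-:8]#[O+:9]`, drawn with a triple bond between them, a formal negative charge on C8 and a formal positive charge on O9. The other product, `[CH2:1]=[C:7](/[CH:2]=[CH:5]/C)c1ccncc1`, is an open chain running from C5 through C2 and C7 to C1. C5-C2 rises to a double bond and C7-C1 rises to a double bond, while C2-C7 drops to a single bond. C5 carries a methyl group and one hydrogen and is a stereocentre in the reactant; in the diene, the C5-C2 double bond is drawn E. C2 carries one hydrogen. C7 carries a pyridine ring, bonded through the ring carbon opposite the nitrogen. C1 carries two hydrogens and is the methylene end of the diene. All energies are electronic energies in the gas phase; the geometries come from B3LYP-D3(BJ)/def2-SVP and stay the same at both levels; each reaction energy is taken between the separate, relaxed molecules of the two sides. This step's reaction energy reads 23.5 kcal/mol at M06-2X/def2-TZVP and 24.7 kcal/mol at ωB97M-V/def2-TZVP: a shift of +1.2 kcal/mol. Within the class, over 454 counted steps, the shift has its median at +1.8 kcal/mol; +1.0 kcal/mol to +2.6 kcal/mol holds eight of ten; among those counted, this step lies inside that span. As to a further step of the class, the estimate of the reaction energy at ωB97M-V/def2-TZVP is the value at M06-2X/def2-TZVP plus 1.8 kcal/mol; 0.8 kcal/mol is the margin, as far as that span reaches from the median; such a margin covers the move from one level to the other and says nothing of the error left at the second. Applied to this step, the rule turns 23.5 kcal/mol into 25.3 kcal/mol (plus 1.8 kcal/mol); at ωB97M-V/def2-TZVP the calculation gives 24.7 kcal/mol; the two values lie 0.6 kcal/mol apart, inside the margin.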